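Two bonds have to be made or broken in `N#C[C:1](C#N)=[CH:9][CH2:6][N:2]=[N+:3]=[N-:5]>>N#C[C:1](C#N)([CH:9]=[CH2:6])[N:5]=[N+:3]=[N-:2]`: N5-C1 forms and N2-C6 breaks. As drawn, from left to right, this step is a [3,3]-sigmatropic shift of an allylic azide (Winstein rearrangement). The reactant is an open chain with an azide at one end and two cyano groups at the other. C1 carries both cyano groups and is joined to C9 by a double bond. C9 bears one hydrogen and is joined by a single bond to C6, a methylene carbon. C6 holds the azide through N2, and the azide runs from N2 through N3 to the terminal N5. N3 carries the formal positive charge and N5 the formal negative charge. In the product, C6-C9 rises to a double bond and C9-C1 drops to a single bond, which makes C6 the terminal methylene of a vinyl group on C1. C1 is now a saturated carbon with four substituents: both cyano groups, that vinyl group and the azide, attached through N5. N2 is now the terminal nitrogen and bears the formal negative charge. Counted from the reactant at its lowest located minimum: electronic energies, gas phase, geometries from B3LYP-D3(BJ)/def2-SVP throughout. +2.9 kcal/mol: by so much this step's barrier moves from B3LYP-D3(BJ)/def2-SVP, 32.3 kcal/mol, to ωB97M-V/def2-TZVP, 35.2 kcal/mol. The class's own record, 71 steps computed alike: a median move of +2.5 kcal/mol, eight of ten from +2.1 kcal/mol to +3.3 kcal/mol: this step lies inside that span. For a next step computed alike expect the barrier at ωB97M-V/def2-TZVP within 0.8 kcal/mol of its barrier at B3LYP-D3(BJ)/def2-SVP plus the class's median: in the class itself that held for eight of ten or more of the steps. For this step the sum of 32.3 kcal/mol and the median is 34.8 kcal/mol; the barrier at ωB97M-V/def2-TZVP is 35.2 kcal/mol, 0.4 kcal/mol away, within the allowance; without the median the distance is 2.9 kcal/mol. This step is itself among the 71 steps counted.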